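`C[N:7]1[C:1](=[O:4])[C:2](=O)[CH:6]=[C:3]1C=O`

The bonds to break are N7-C1 and C1-C2, and the reaction as drawn is `C[N:7]1[C:1](=[O:4])[C:2](=O)[CH:6]=[C:3]1C=O>>C/[N:7]=[C:3](\C=O)[CH:6]=[C:2]=O.[C-:1]#[O+:4]`. As drawn, from left to right, this step is a loss of carbon monoxide from a pyrrole-2,3-dione to an imidoylketene. The reactant, `C[N:7]1[C:1](=[O:4])[C:2](=O)[CH:6]=[C:3]1C=O`, is one five-membered ring of four carbons and a nitrogen. N7 carries a methyl group and is joined in the ring to C1 and C3. C1 carries O4 as a carbonyl oxygen and is joined to C2, which carries a carbonyl oxygen of its own. C2 is joined to C6, a ring carbon with one hydrogen, and C6 is double-bonded to C3, which carries a formyl group. The product side holds two molecules. One is the open chain `C/[N:7]=[C:3](\C=O)[CH:6]=[C:2]=O`, in which no ring remains. The other is carbon monoxide, `[C-:1]#[O+:4]`, built from C1 and O4, with a formal negative charge on C1 and a formal positive charge on O4. No bond joins two atoms that stood apart in the reactant. N7-C3 rises to a double bond, and N7 ends up with two neighbours, C3 and its methyl carbon. C6-C3 drops to a single bond. C2-C6 rises to a double bond, and C2 with its oxygen makes up the ketene end of the chain. C1-O4 rises to a triple bond. Reaction energies are differences between the separate, relaxed molecules of the two sides; electronic energies in the gas phase are used throughout; one set of geometries, optimised at B3LYP-D3(BJ)/def2-SVP, serves both levels. For this step the calculation gives a reaction energy of 39.2 kcal/mol at B3LYP-D3(BJ)/def2-SVP and of 29.2 kcal/mol at ωB97M-V/def2-TZVP; the shift is -10.0 kcal/mol. Over 226 counted steps of this class, the shift has a median of -10.5 kcal/mol, eight of ten from -11.2 kcal/mol to -9.6 kcal/mol; among those counted, this step lies inside that span. As to a further step of the class, take 10.5 kcal/mol off the value at B3LYP-D3(BJ)/def2-SVP, and the result estimates that step's reaction energy at ωB97M-V/def2-TZVP, give or take 0.9 kcal/mol, that span's farthest reach from its median; it is the shift's spread that the margin measures: how near either level comes to the true value is another matter. Applied to this step, the rule turns 39.2 kcal/mol into 28.7 kcal/mol (less 10.5 kcal/mol); the value computed at ωB97M-V/def2-TZVP is 29.2 kcal/mol; the two values lie 0.5 kcal/mol apart, inside the margin.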